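What did the forecaster have to go on? Only the drawn structures, the list of bonds that change, and the method to be used. It saw no energy, no length and no bond order.

What do the structures show? The reactant is `C[C:2](C)=[C:5](O)[N:9](C)[CH2:8]O` and the product is `C[C:2](C)(/[C:5](O)=[N:9]\C)[CH2:8]O`. C8 is a methylene carbon that bears a hydroxyl group. In the reactant it is bonded to N9, in the product to C2. Between the two pictures C8-C2 forms and C8-N9 breaks. C5-C2 drops to a single bond, and N9-C5 rises to a double bond. The four reacting atoms C2, C5, N9 and C8 make up a ring of four at the transition state.

How high did the forecaster put the barrier? The forecaster reasoned that a shift around four centres should be costly for a closed-shell motion. It thought that C2 would be eager to bond to the incoming carbon. It reasoned that the hydroxyl group on C8 could steady positive charge there as the bond to nitrogen stretched. These two features were expected to temper the cost.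

What lengths did it foresee? The forecaster pictured both partial bonds as stretched, much like an ion pair kept inside the small ring. It expected the forming bond to be the longer of the two.

Where did it place the transition state? The forecaster judged that the balance of bonds made and bonds given up would be near even to mildly favourable. It expected a central transition state.

What does the geometry look like at the saddle point? The calculation gives 2.60 Å for C8-C2 and 2.27 Å for C8-N9 at the transition state.

How much bonding is there? A word on definitions comes before the values: the bond orders are of Wiberg's kind, in the IAO basis and the charges are IAO charges, at B3LYP-D3(BJ)/def2-SVP on the data set's geometries. The calculation finds C8-C2 with a bond order of 0.28 at the transition state and C8-N9 with a bond order of 0.32. On the share of change in each: C8-C2 has made 27% of its change in bond order, and C8-N9 has made 69% of its change in bond order. Over both bonds, on average the two forming and breaking bonds stand at 48% of their change in bond order.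

What about the energies? The convention is this: what follows is electronic energy at B3LYP-D3/TZVP in the gas phase wherever nothing else is named, with each barrier counted from the reactant as the data set optimised it on its own. The energies are the RGD1 data set's own, at B3LYP-D3/TZVP; the set assigned the saddle point to this reaction with a trained classifier and reports no path followed from it at a DFT level; bond orders and charges are ours, at B3LYP-D3(BJ)/def2-SVP on the data set's geometries. For the forward direction the calculation gives a barrier in electronic energy at B3LYP-D3/TZVP in the gas phase (above the reactant as the data set optimised it on its own) that comes to 77.0 kcal/mol. Between the two sides it gives a reaction energy in electronic energy at B3LYP-D3/TZVP in the gas phase (between the molecules of the two sides, each as the data set optimised it on its own) that comes to -14.4 kcal/mol. For the way back it gives a reverse barrier in electronic energy at B3LYP-D3/TZVP in the gas phase (above the product as the data set optimised it on its own) that comes to 91.4 kcal/mol.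

What became of each item? On the barrier: the blind forecast of 37.0 kcal/mol for the barrier in electronic energy at B3LYP-D3/TZVP in the gas phase (above the reactant as the data set optimised it on its own) lies 40.0 kcal/mol under the calculated value. On the forming bond: the blind forecast of 2.25 Å for C8-C2 at the transition state is 0.35 Å shorter than the calculated value. On the breaking bond: the forecast of 2.05 Å for C8-N9 is 0.22 Å shorter than the calculated value. On the position of the transition state: the blind forecast that the transition state would be central holds: the saddle point is central.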